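In `C/[N+:9]([CH2-:4])=[CH:2]/C#N.NC(=O)[CH:5]=[CH2:1]>>C[N:9]1[CH2:4][CH2:1][C@H:5](C(N)=O)[C@H:2]1C#N`, a cyano group sits on C2 and a primary amide group on C5, while C4 and C1 are bare methylene carbons. The step drawn here, read from left to right, is a 1,3-dipolar cycloaddition of an azomethine ylide to an alkene.

The ylide `[CH2-:4]/[N+:9](C)=[CH:2]\C#N` is built around N9, which bears a methyl group and a formal positive charge. N9 is singly bonded to C4, a methylene carbon with a formal negative charge, and doubly bonded to C2, a carbon with one hydrogen and the cyano group. The two formal charges cancel, so the ylide is neutral overall. The alkene `[CH2:1]=[CH:5]C(N)=O` has its carbon-carbon double bond between C5 and C1. C5 carries one hydrogen and the carbonyl carbon of the amide group, and C1 carries two hydrogens.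

The three atoms C4, N9 and C2 of the ylide join the two atoms C5 and C1 of the alkene. The carbon with the cyano group meets the carbon with the amide group, and the two methylene carbons meet each other. Two new bonds link the molecules: C2-C5 forms, and C4-C1 forms. C5-C1 drops to a single bond. C4-N9 is drawn as a single bond on both sides of the arrow.

The product `C[N:9]1[CH2:4][CH2:1][C@H:5](C(N)=O)[C@H:2]1C#N` is a five-membered ring of N9, C4, C1, C5 and C2. N9 is neutral as drawn, with three single bonds, two in the ring and one to its methyl group. Its ring neighbours are C4 and C2. The cyano group and the amide group are carried through unchanged as drawn, and they now stand on the neighbouring ring carbons C2 and C5. Each of these two carbons keeps its one hydrogen and is drawn with a defined configuration. C4 and C1 are adjacent methylene carbons of the ring, with two hydrogens each. The transition state of this path has the endo shape, with the amide's carbonyl group s-cis to the reacting C5-C1 double bond.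

A bond's progress is the share made of its change in Wiberg bond order from end to end of the path; the energies, electronic, in the gas phase, at B3LYP-D3(BJ)/def2-SVP, count from the complex of the two partners. The barrier comes to 3.3 kcal/mol, the reaction energy to -41.2 kcal/mol. The saddle point has C2-C5 at 2.62 Å (bond order 0.17) and C4-C1 at 2.25 Å (bond order 0.34). 24%: so far, on the mean, the two forming bonds have come at the saddle point; over 258 steps of the class, computed alike, the median is 27%, and the middle eight tenths run from 20% to 30%: this step lies inside that span. These steps split at their median reaction energy, -43.0 kcal/mol: the more downhill half has its saddle points at a median of 26%, the other half at 27%: within a point of each other: in this class the two halves do not part; this step is of the less downhill half. From class to class: of the 87 classes computed alike, the third whose median reaction energies are the most downhill (-107.9 kcal/mol to -31.5 kcal/mol) has its classes' saddle points at a median of 27%, the middle third 39%, the third at the uphill end (-9.5 kcal/mol to +39.7 kcal/mol) 51%; this step's class, at -43.0 kcal/mol, is of the first third; for related steps textbooks know this direction, the more downhill the earlier the saddle point, as the Hammond postulate. In this step's class the bonds have come within 7 points of the class's median in eight of ten or more of the steps: so much to allow for on a next step of the class. For steps of this kind the more reliable ωB97M-V/def2-TZVP puts the reaction energy about 9 kcal/mol lower than B3LYP-D3(BJ)/def2-SVP does, which would make it about -50 kcal/mol for this step. At ωB97M-V/def2-TZVP the median reaction energy for this step's class would be about -52 kcal/mol in place of -43.0 kcal/mol.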